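Look at `CC[c:8]1o[cH:9][cH:3][cH:4]1`, the ethylfuran that all four members share. The ethyl group sits on C8, the ring oxygen joins C8 to C9, and C9 carries a hydrogen. Its partner is an aldehyde, here `c1cc(C[CH:7]=[O:5])co1`. C7 is the carbonyl carbon, O5 is its oxygen, and the carbon next to C7 is a methylene that carries the group that varies.

Now the whole step as drawn: `CC[c:8]1o[cH:9][cH:3][cH:4]1.c1cc(C[CH:7]=[O:5])co1>>CC[C@:8]12O[C@H:9]([CH:3]=[CH:4]1)[O:5][C@H:7]2Cc1ccoc1`. Which bonds are new? Two bonds form, C8-C7 and C9-O5, and none is drawn as breaking. In every member the reacting atoms C8, C7, O5, C9, C3 and C4 form a ring of six atoms at the transition state. As drawn, C8-C4 drops to a single bond, C3-C9 drops to a single bond, C4-C3 rises to a double bond and C7-O5 drops to a single bond. The furan oxygen stays bonded to C8 and C9 and bridges them in `CC[C@]12C=C[C@H](O[C@H]1Cc1ccoc1)O2`.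

What differs from member to member? Only the group on that methylene, one carbon away from C7. In `O=CCc1ccoc1`, the 3-furyl member, a furan ring is attached through a ring carbon one atom removed from the ring oxygen. In `O=CCF`, the fluoro member, a fluorine stands on the methylene. In `COC(=O)OCC=O`, the methoxycarbonyloxy member, an oxygen of a carbonate group stands there. In `O=CCc1ccco1`, the 2-furyl member, a furan ring returns, attached through a ring carbon bonded directly to the ring oxygen. You can therefore sort the four by the atom on the methylene: a ring carbon in the two furyl members, a fluorine or an oxygen in the other two.

What might you predict from these drawings? The forecaster reasoned that the barrier would depend mainly on how electron-poor the carbonyl group was. It reasoned that the group next to C7 would act chiefly through an inductive pull on the carbonyl. Fluorine should pull hardest, and the forecaster expected that the fluoro member would have the lowest barrier. The carbonate oxygen should pull somewhat less, and the forecaster expected that the methoxycarbonyloxy member would come second. The forecaster judged that a furan ring on a methylene would withdraw only weakly, and it expected that the two furyl members would have the two highest barriers. The forecaster reasoned that a 2-furyl ring would donate more than a 3-furyl ring because its ring oxygen would conjugate directly into the attached position, but that ranking is probably mistaken here: the methylene cuts the conjugation off from the carbonyl, and the 2-furyl ring has the stronger inductive pull. On the forecaster's premise, the 2-furyl member should have the highest barrier of the four.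

Time for the calculation. One convention comes ahead of any number: energies are given in electronic energy at ωB97M-V/def2-TZVP//B3LYP-D3(BJ)/def2-SVP in the gas phase and a barrier is counted from the separated molecules, unless something else is named. The members are compared by their exo transition states, and the endo ones are left out.

The blind forecast that the barriers would rise in the order the fluoro member, the methoxycarbonyloxy member, the 3-furyl member and the 2-furyl member does not hold: in rising order of the barrier in electronic energy above the separated molecules at ωB97M-V/def2-TZVP//B3LYP-D3(BJ)/def2-SVP in the gas phase: the fluoro member, 21.7 kcal/mol; the methoxycarbonyloxy member, 23.1 kcal/mol, and the 2-furyl member, 23.9 kcal/mol, about the same; the 3-furyl member, 25.3 kcal/mol. Across the four, the calculation gives a range of 3.6 kcal/mol between the lowest and the highest value of the barrier in electronic energy above the separated molecules at ωB97M-V/def2-TZVP//B3LYP-D3(BJ)/def2-SVP in the gas phase in the series.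

Now the reaction energies. In rising order of the reaction energy in electronic energy between the separate, relaxed molecules of the two sides at ωB97M-V/def2-TZVP//B3LYP-D3(BJ)/def2-SVP in the gas phase: the fluoro member, -2.5 kcal/mol, and the methoxycarbonyloxy member, -1.5 kcal/mol, about the same; the 2-furyl member, 0.1 kcal/mol, and the 3-furyl member, 0.4 kcal/mol, about the same.

Does the reaction energy go along with the barrier here?

Among the four members, in every pair that differs in both, the lower barrier in electronic energy above the separated molecules at ωB97M-V/def2-TZVP//B3LYP-D3(BJ)/def2-SVP in the gas phase goes with the lower reaction energy between the separate, relaxed molecules of the two sides; in two further pairs the barrier differs though the reaction energy does not.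

Next, turn to the transition states. Bond orders are Wiberg bond orders in the IAO basis, at B3LYP-D3(BJ)/def2-SVP. Where on the path do they stand? The transition state is central in all four members.

How far have the two new bonds come? On average the two forming bonds stand at 51% of their change in bond order at the transition state of the 3-furyl member, and on average the two forming bonds stand at 51% of their change in bond order at the transition state of the fluoro member. Alongside these stand the remaining two: on average the two forming bonds stand at 51% of their change in bond order at the transition state of the methoxycarbonyloxy member, and on average the two forming bonds stand at 52% of their change in bond order at the transition state of the 2-furyl member.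

How evenly do the two bonds change? The calculation gives a synchronicity of 0.80 at the transition state of the 3-furyl member and a synchronicity of 0.80 at the transition state of the fluoro member. The optimised structures of the other two show a synchronicity of 0.81 at the transition state of the methoxycarbonyloxy member and a synchronicity of 0.78 at the transition state of the 2-furyl member.

And what about the distance across the bond that closes at oxygen? You find a C9-O5 distance of 2.00 Å at the transition state of the 3-furyl member and a C9-O5 distance of 2.00 Å at the transition state of the fluoro member. Beside them come a C9-O5 distance of 1.99 Å at the transition state of the methoxycarbonyloxy member and a C9-O5 distance of 2.01 Å at the transition state of the 2-furyl member.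

In the 2-furyl member, how do the two new bonds compare? C8-C7 has made 64% of its change in bond order, and C9-O5 has made 41% of its change in bond order. C8-C7 is further along than C9-O5 at the transition state of the 2-furyl member.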